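`C[Se@@:9]([CH2:8][C:7](c1ccccc1)=[CH2:2])=[O:3]`

A phenyl group on C7, a methyl group on Se9 and an oxygen, O3, on that same selenium: these are the groups at and next to the reacting atoms in `C[Se@@:9]([CH2:8][C:7](c1ccccc1)=[CH2:2])=[O:3]>>C[Se:9][O:3][CH2:2][C:7](c1ccccc1)=[CH2:8]`. The step drawn here, read from left to right, is a [2,3]-sigmatropic rearrangement of an allylic sulfoxide or selenoxide (the Mislow-Evans type).

Take the reactant atom by atom. Se9 has three neighbours: the methyl group, O3 and the methylene carbon C8. C8 links the selenium to C7, which carries the phenyl group and no hydrogen. C7 is double-bonded to C2, a methylene end with two hydrogens and no other substituent. The chain of reacting atoms therefore runs from O3 through Se9, C8 and C7 to C2, with O3 at one end and C2 at the other. Neither structure is drawn with a formal charge. The selenium of the reactant is drawn with a defined configuration.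

Now the product. O3 stands between Se9 and C2, and the selenium has two neighbours, the methyl group and O3, with no configuration drawn. C2 is now a methylene group bonded to oxygen and to C7. C8 has become the methylene end of the double bond. The phenyl group is still on C7, which has a double bond on both sides of the arrow, to a different carbon in each case. The methyl group is still on the selenium.

Bond by bond, the change reads as follows. C2-O3 forms, joining the oxygen to the far methylene end of the allyl unit. C8-Se9 breaks, which takes the selenium off the carbon that held it in the reactant. C7-C8 rises to a double bond. C2-C7 drops to a single bond. Se9-O3 drops to a single bond. The bond from the methyl group to selenium and the bond from the phenyl group to C7 are the same on both sides of the arrow. At the saddle point the reacting atoms C2, O3, Se9, C8 and C7 form a ring of five atoms.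

At B3LYP-D3(BJ)/def2-SVP in the gas phase: electronic energies, counted from the minimum at the reactant end of the path; a bond's progress is the share made of its change in Wiberg bond order between the path's two ends. The step has a barrier of 9.0 kcal/mol and a reaction energy of -19.1 kcal/mol. The saddle point in numbers: C2-O3 2.11 Å (bond order 0.33) and C8-Se9 2.47 Å (bond order 0.43). On the mean the two forming and breaking bonds have come 40% of their way at the saddle point; the 43 steps of its class computed alike show a median of 45%, eight of ten between 39% and 48%: this step lies at the lower edge of that span, within a point of its end. Up to a reaction energy of -10.6 kcal/mol, their median, these steps make up the more downhill half, with saddle points at a median of 42%; the other half at 47%: in this class the bonds have come less far at the saddle points of the more downhill steps; this step is of the more downhill half. Three classes computed alike, in the order of their median reaction energies, each with that median and with the median of how far the bonds have come at its saddle points: 83 steps of the kind an addition of a singlet carbene to an alkyne (a cyclopropene forms): -66.5 kcal/mol, 25%; this step's own class, 43 steps: -10.6 kcal/mol, 45%; 52 steps of the kind a 1,3-borotropic shift of an allylboron compound: +5.4 kcal/mol, 54%. In this step's class the bonds have come within 6 points of the class's median in eight of ten or more of the steps: so much to allow for on a next step of the class; less far the more downhill that next step is. With the geometries unchanged, a better level, ωB97M-V/def2-TZVP, gives this step a barrier of 16.9 kcal/mol and a reaction energy of -14.6 kcal/mol. At ωB97M-V/def2-TZVP the median reaction energy for this step's class would be about -2 kcal/mol in place of -10.6 kcal/mol.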